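`C/[C:1]([CH3:6])=[CH:2]/[CH:9]=[N:8]/c1ccc(Br)cc1`

H6-N8 forms and H6-C6 breaks on this drawing: `C/[C:1]([CH3:6])=[CH:2]/[CH:9]=[N:8]/c1ccc(Br)cc1>>C[C:1](=[CH2:6])/[CH:2]=[CH:9]\[NH:8]c1ccc(Br)cc1`. The step drawn here, read from left to right, is a [1,5] sigmatropic shift of hydrogen from a methyl group, cis to the imine carbon and facing the lone pair of nitrogen, to the nitrogen of a 1-azadiene, giving a dienamine. The left side, `CC(C)=C/C=N/c1ccc(Br)cc1`, is an open-chain imine in which the double bonds C9-N8 and C1-C2 are separated by the single bond C2-C9. Its nitrogen N8 carries a para-bromophenyl group and no hydrogen, and that ring stands trans to C2 across the C9-N8 double bond. C6 is a methyl carbon with three hydrogens, H6 among them. A second, unlabelled methyl group stands on C1, trans to C9 across the C1-C2 double bond. H6 has its starting point on C6 and its end point on N8, and the atoms of the chain between those two are C1, C2 and C9. The right side, `[CH2:6]=[C:1](C)/[CH:2]=[CH:9]\[NH:8]c1ccc(Br)cc1`, is the dienamine, a secondary amine in which H6 is the one hydrogen on N8. C6 ends as a methylene end with two hydrogens. Along the chain, C6-C1 rises to a double bond, C1-C2 drops to a single bond, C2-C9 rises to a double bond and C9-N8 drops to a single bond. The C2-C9 double bond of the product is drawn cis, with C1 and N8 on one side. Everything here is at B3LYP-D3(BJ)/def2-SVP in the gas phase, the geometries and harmonic frequencies too; in this class one molecule becomes another; both reaction energies are taken between the reactant and the product, each at its lowest located minimum, the reactant side's energy being taken off the product side's. For this step the calculation gives a reaction energy of 1.8 kcal/mol in electronic energy and of 2.7 kcal/mol with zero-point energy: its correction is +0.9 kcal/mol. Every vibration keeps some energy even at absolute zero, its zero-point energy; no molecule is gained or lost here, so the correction reflects stiffer or softer vibrations, not more or fewer of them. Class aside, over 14,077 computed steps in which one molecule becomes another, none larger than 26 non-hydrogen atoms, 0.0 kcal/mol is the median correction, and from -0.9 kcal/mol to +1.8 kcal/mol lie four in five; for any such step of a class not counted here the electronic reaction energy stands as the estimate; margin 1.8 kcal/mol. Among 71 counted steps of this class the median correction is +0.9 kcal/mol; +0.8 kcal/mol to +1.2 kcal/mol holds four in five; this step lies inside that range. For a further step of the class: add 0.9 kcal/mol to its electronic reaction energy to obtain the one with zero-point energy; margin 0.3 kcal/mol (how far that range reaches from its median); what the margin covers is the correction's spread, not the error of a reaction energy. Worked on this step, the rule by the count of molecules keeps 1.8 kcal/mol; computed: 2.7 kcal/mol; 0.9 kcal/mol apart, inside the count's margin of 1.8 kcal/mol. With the class's median, 1.8 kcal/mol plus 0.9 kcal/mol, the estimate for this step, 2.7 kcal/mol, meets the computed value to the tenth; the nearer estimate is the class's.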